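`Fc1ccccc1[C:4]#[N+:2][S-:7].COC(=O)[CH:9]=[CH2:6]`

One reactant carries a phenyl ring on C4, with fluorine on the ring carbon adjacent to the one joined to C4. C4 is triply bonded to the nitrogen N2, and N2 holds a terminal sulfur, S7; as drawn, N2 bears a positive formal charge and S7 a negative one. The other reactant has a methyl ester group on C9, one end of a carbon-carbon double bond, and its other end, C6, is an unsubstituted methylene.

The reaction as drawn is `Fc1ccccc1[C:4]#[N+:2][S-:7].COC(=O)[CH:9]=[CH2:6]>>COC(=O)[C@H:9]1[C:4](c2ccccc2F)=[N:2][S:7][CH2:6]1`.

Reading across the arrow, the two ends of one reactant meet the two ends of the other: C4 is joined to C9, and S7 is joined to C6. So C4-C9 forms and S7-C6 forms, two new bonds in the same step. C4-N2 goes from a triple to a double bond, and C9-C6 drops to a single bond. The formal charges on N2 and S7 are gone from the drawing of the product. No atom is lost, and the product holds every atom of both reactants.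

The product is `COC(=O)[C@@H:9]1[CH2:6][S:7][N:2]=[C:4]1c1ccccc1F`, with a five-membered ring of one sulfur, one nitrogen and three carbon atoms. Walking round that ring gives S7, N2, C4, C9, C6 and back to S7. Sulfur and nitrogen stay joined by the single bond drawn between them in the reactant, which is now a ring bond. The aryl group remains on C4 and the ester group on C9, which has become a stereocentre. C9 has one hydrogen and C6 has two on both sides of the arrow. The drawing thus places the ester-bearing carbon beside the aryl-bearing carbon, and the methylene beside sulfur. In the transition state of this step, the ester carbonyl group is s-cis to the reacting C9-C6 double bond. How high is the barrier to this ring closure?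

No structure was relaxed in a solvent: each number there rests on single points at the gas-phase geometries and is set against the gas phase; energies are electronic, at B3LYP-D3(BJ)/def2-SVP, the barrier counted from the complex of the two partners; 0.5 kcal/mol or less counts as about the same. For this ring closure the calculation gives a barrier of 9.1 kcal/mol in the gas phase. With the conductor-like model, acetonitrile raises the barrier by 1.2 kcal/mol; toluene raises it by 0.6 kcal/mol. With SMD, acetonitrile raises the barrier by 1.6 kcal/mol; toluene raises it by 1.0 kcal/mol. The conductor-like model and SMD lie within 0.5 kcal/mol of each other in the barrier, for each solvent. By charge is meant the IAO charge. The labelled atoms are C4, N2 and S7 of the sulfur-bearing reactant and C9 and C6 of the ester-bearing one, where C4-C9 and S7-C6 form, C4-N2 goes from a triple to a double bond, and C9-C6 drops to a single bond. The labelled atoms bear 0.17 e more charge, whatever its sign, at the transition state than at the reactant end of the path. In every 100 steps computed alike whose labelled atoms bear over 0.10 e more charge, signs aside, at the transition state, acetonitrile in the conductor-like model lowers the barrier in 64, raises it in 16 and leaves it about the same in 20: this step belongs to the 16 with the higher barrier; in SMD acetonitrile raises this step's barrier.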